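`[H]/N=[C:1](\[CH:9]=O)[C:6](C=O)=[CH2:4]`

Notes to self on a pair that differs in one group. The single change is the group on C6: formyl in `[H]/N=[C:1](\[CH:9]=O)[C:6](=[CH2:4])C=O`, methyl in `[H]/N=[C:1](\[CH:9]=O)[C:6](=[CH2:4])C`. Everything else is the same skeleton, an imine carbon C1 carrying a formyl carbon C9 and bonded to C6, which is double-bonded to the methylene carbon C4.

What happens, read from the drawn structures, with the formyl member written out as `[H]/N=[C:1](\[CH:9]=O)[C:6](C=O)=[CH2:4]>>N=[C:1]=[C:6](C=O)[CH2:4][CH:9]=O`: the formyl group at C9 is on C1 in the reactant and on C4 in the product. C1-C9 breaks and C9-C4 forms. The reacting atoms C1, C6, C4 and C9 make a ring of four at the saddle point. C6 itself keeps all its neighbours. It is bonded to C1, which gives up a bond, and to C4, which receives one, so the varied group sits next to both reacting positions.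

Questions to keep open. What does the swap do to the barrier? How long is each of the two changing bonds at each saddle point, and how evenly do they change? Where does each reaction come out in energy?

Bookkeeping for the energies: energies are given in electronic energy at B3LYP-D3/TZVP in the gas phase, unless something else is named, and a barrier is counted from the reactant as the data set optimised it on its own. The energies are the RGD1 data set's own, at B3LYP-D3/TZVP; the set assigned each saddle point to its reaction with a trained classifier and reports no path followed from any of them at a DFT level; bond orders and charges are ours, at B3LYP-D3(BJ)/def2-SVP on the data set's geometries.

For the barrier, the calculation gives this result: going from the methyl member to the formyl member raises the barrier in electronic energy at B3LYP-D3/TZVP in the gas phase (above the reactant as the data set optimised it on its own) by 6.5 kcal/mol, from 63.3 kcal/mol to 69.8 kcal/mol.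

Now the two transition states, bond by bond. The bond to ask about at the C1 side is C1-C9, and the calculation gives that C1-C9 at the transition state of the formyl member, 2.01 Å, is longer than that bond at the transition state of the methyl member, 1.90 Å. Within each saddle point I also want the two distances side by side. By the calculation, C9-C4 at the transition state of the formyl member, 2.05 Å, is longer than C1-C9, 2.01 Å. Likewise, C9-C4 at the transition state of the methyl member, 1.94 Å, is longer than C1-C9, 1.90 Å.

Next, how much of its change each bond has made. A definition is needed here: by bond order is meant the Wiberg bond order in the IAO basis, at B3LYP-D3(BJ)/def2-SVP on the data set's geometries. For the formyl member the calculation finds that at the transition state of the formyl member, C9-C4 is less advanced than C1-C9. For the methyl member it finds that C1-C9 and C9-C4 are about equally far along at the transition state of the methyl member. On evenness, the calculation gives that the synchronicity at the transition state of the formyl member, 0.82, is smaller than that at the transition state of the methyl member, 0.97. On the average over both bonds, the mean share of their change in bond order that the two forming and breaking bonds have made at the transition state of the methyl member, 51%, and that at the transition state of the formyl member, 52%, are about the same, and the transition state is central in both members.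

The energy of each product side relative to its reactant side comes next, and by the calculation the reaction energy in electronic energy at B3LYP-D3/TZVP in the gas phase (between the molecules of the two sides, each as the data set optimised it on its own) for the methyl member, 6.6 kcal/mol, is higher than that for the formyl member, -2.9 kcal/mol.

That leaves the forming bond at the C4 side, where the calculation gives that C9-C4 at the transition state of the methyl member, 1.94 Å, is shorter than that bond at the transition state of the formyl member, 2.05 Å. How does the C9-C4 distance at the transition state go with the barrier in this pair? In this pair the lower barrier in electronic energy at B3LYP-D3/TZVP in the gas phase goes with the shorter C9-C4 distance at the transition state.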